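Two molecules stand on the left of the drawn step, a pyridine ring carrying an alkyne at the position meta to the ring nitrogen, and a chain of one carbon and two nitrogens: `[CH:9]#[N+:3][NH-:8].c1cncc([C:2]#[CH:4])c1>>c1cncc(-[c:2]2[cH:9][n:3][nH:8][cH:4]2)c1`. As drawn, from left to right, this step is a 1,3-dipolar cycloaddition of a nitrile imine to an alkyne.

In the alkyne `c1cncc([C:2]#[CH:4])c1`, C2 bears the pyridine ring. C4, at the other end of the triple bond, bears one hydrogen, so the alkyne is terminal. The nitrile imine `[CH:9]#[N+:3][NH-:8]` carries no substituent beyond hydrogen. Its C9 bears one hydrogen and is triply bonded to N3, which carries the formal positive charge and no hydrogen. N8, bonded to N3, carries one hydrogen and the formal negative charge. The two ends of this chain, C9 and N8, are the atoms that meet the alkyne carbons. Two bonds form: C9-C2 joins the carbon end of the chain to the alkyne carbon that bears the pyridine ring, and N8-C4 joins the nitrogen end to the terminal alkyne carbon. At the saddle point the reacting atoms form a ring of five atoms. The product `c1cncc(-[c:2]2[cH:9][n:3][nH:8][cH:4]2)c1` holds a new five-membered ring, a pyrazole, built from C2, C9, N3, N8 and C4, and it has no formal charges. In this ring C2 bears the pyridine ring and is bonded to two carbons, C9 and C4, each of which keeps its hydrogen; N8 keeps its hydrogen and N3 bears none. C9-N3 and C2-C4, triple bonds on the left, are bonds of this ring on the right and are no longer triple.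

On geometries from B3LYP-D3(BJ)/def2-SVP throughout: electronic energies in the gas phase, with barriers from the separated molecules. At M06-2X/def2-TZVP this step's barrier is 10.9 kcal/mol, at ωB97M-V/def2-TZVP 9.5 kcal/mol: a move by -1.4 kcal/mol. That move has a median of -1.5 kcal/mol in its class (103 steps computed alike) and runs from -2.1 kcal/mol to -1.1 kcal/mol in eight of ten: this step lies inside that span. A next step of this class computed alike: its barrier at M06-2X/def2-TZVP plus the class's median, give or take 0.6 kcal/mol, is what to expect at ωB97M-V/def2-TZVP: it held in eight of ten or more of these steps. For this step too the sum came within the allowance: 9.4 kcal/mol, 0.1 kcal/mol from its barrier at ωB97M-V/def2-TZVP; taken as it is, the barrier at M06-2X/def2-TZVP misses that at ωB97M-V/def2-TZVP by 1.4 kcal/mol; this step is one of the 103 steps counted.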